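Let us start with what is on the board. The nitro member is drawn as `CC[N:2]=[N+:3]=[N-:6].C/[CH:7]=[CH:9]/[N+](=O)[O-]>>CC[N:2]1[N:3]=[N:6][C@H:9]([N+](=O)[O-])[C@H:7]1C`, and the methyl member as `CC[N:2]=[N+:3]=[N-:6].C/[CH:7]=[CH:9]/C>>CC[N:2]1[N:3]=[N:6][C@@H:9](C)[C@@H:7]1C`. The azide `CC[N:2]=[N+:3]=[N-:6]` is the same in both, with an ethyl group on N2 and a bare terminal nitrogen at N6. Each alkene has a methyl group on C7. The one thing we change sits on C9: a nitro group in `C/[CH:7]=[CH:9]/[N+](=O)[O-]`, a methyl group in `C/[CH:7]=[CH:9]/C`. C9 is itself an atom that gains a bond. Two bonds form, N2-C7 and N6-C9. C7-C9 drops to a single bond, and N2-N3 drops to a single bond as well. The product ring holds N2, N3, N6, C9 and C7, five atoms in all.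

What would one look for from these drawings alone? The forecaster reasoned that an azide would react most readily with an alkene whose empty orbital had been pulled down. It reasoned that a strong acceptor sitting directly on C9 would pull that orbital down as far as any group could. The forecaster expected the methyl group to offer no such acceptor help. The forecaster concluded that the nitro member would have the lower barrier, and it guessed a size for the gap as well.

Let us agree that energies are given in electronic energy at ωB97M-V/def2-TZVP//B3LYP-D3(BJ)/def2-SVP in the gas phase and a barrier is counted from the separated molecules, unless something else is named. Take the direction of the effect: the blind forecast that the nitro member would have the lower barrier holds: the barrier in electronic energy above the separated molecules at ωB97M-V/def2-TZVP//B3LYP-D3(BJ)/def2-SVP in the gas phase for the methyl member, 20.6 kcal/mol, is higher than that for the nitro member, 14.6 kcal/mol. The blind forecast of 6.0 kcal/mol for the gap by which the nitro member would lie below the other, both barriers taken in electronic energy above the separated molecules at ωB97M-V/def2-TZVP//B3LYP-D3(BJ)/def2-SVP in the gas phase, came out exactly right, which counts as a hit. Set the two members side by side and the barrier in electronic energy above the separated molecules at ωB97M-V/def2-TZVP//B3LYP-D3(BJ)/def2-SVP in the gas phase of the nitro member lies 6.0 kcal/mol below that of the methyl member. A second pair of barriers comes from the level of the geometries: the barrier in electronic energy above the separated molecules at B3LYP-D3(BJ)/def2-SVP in the gas phase for the nitro member, 9.1 kcal/mol, is lower than that for the methyl member, 14.7 kcal/mol.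

Now the transition states. Let us begin at C9, the atom that carries the changed group. In the optimised structures, N6-C9 at the transition state of the nitro member, 2.25 Å, is longer than that bond at the transition state of the methyl member, 2.16 Å. Now the other new bond: N2-C7 at the transition state of the methyl member, 2.18 Å, is longer than that bond at the transition state of the nitro member, 2.01 Å. Next we take each member on its own. Within the nitro member, N6-C9 at the transition state of the nitro member, 2.25 Å, is longer than N2-C7, 2.01 Å. Within the methyl member, N2-C7 at the transition state of the methyl member, 2.18 Å, and N6-C9, 2.16 Å, are about the same.

We also want bond orders, and by bond order is meant the Wiberg bond order in the IAO basis, at B3LYP-D3(BJ)/def2-SVP. How far has each new bond come at the saddle point? Starting from the alkene end that bears the methyl group in both members, the share of its change in bond order that N2-C7 has made at the transition state of the methyl member, 32%, is smaller than that at the transition state of the nitro member, 43%. At the carbon we changed, N6-C9 stands at 30% of its change in bond order at the transition state of the nitro member, and N6-C9 stands at 35% of its change in bond order at the transition state of the methyl member. On the position along the path, the transition state is early in both members.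

What remains is the end of the step, the ring itself. Here the reaction energy in electronic energy between the separate, relaxed molecules of the two sides at ωB97M-V/def2-TZVP//B3LYP-D3(BJ)/def2-SVP in the gas phase for the methyl member, -32.4 kcal/mol, is lower than that for the nitro member, -29.3 kcal/mol.

And the N2-C7 distance at the transition state, does it go along with the barrier in this pair?

In this pair the lower barrier in electronic energy above the separated molecules at ωB97M-V/def2-TZVP//B3LYP-D3(BJ)/def2-SVP in the gas phase goes with the shorter N2-C7 distance at the transition state.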